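The question is which bonds change in the step `C[CH:7](C)[CH:4](N)[NH:3]O.[O:6]=[CH2:2]>>C[CH:7](C)[CH2:2][OH:6].N/[CH:4]=[N:3]\O`, how high its barrier stands and how the bonds move along the path.

Start from the groups on the reacting atoms. In `C[CH:7](C)[CH:4](N)[NH:3]O`, C4 carries an amino group and one hydrogen and is joined to N3 and to C7. N3 carries a hydroxyl group and the hydrogen H3. C7 is the central carbon of an isopropyl group, and it bears two methyl groups and one hydrogen. In the partner `[CH2:2]=[O:6]`, C2 is doubly bonded to O6 and carries two hydrogens. On the right stand `C[CH:7](C)[CH2:2][OH:6]`, where C7 carries C2 and C2 carries O6 with the former H3, and `N/[CH:4]=[N:3]\O`, where C4 has its amino group and N3 has its hydroxyl group. Neither side carries a formal charge.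

Reading the two sides against each other gives the changes. Two bonds form, C7-C2 and O6-H3. Two bonds break, C7-C4 and H3-N3. C4-N3 rises to a double bond, and C2-O6 drops to a single bond. Put in words, C7 passes from C4 to C2 and H3 passes from N3 to O6. At the transition state the reacting atoms form a ring of six atoms: C7, C4, N3, H3, O6 and C2.

From the structures alone, the forecaster reasoned that this would be a concerted group transfer with six electrons moving around the ring. The forecaster argued that a carbon-carbon sigma bond would play the part that a carbon-hydrogen bond plays in a retro-ene process. The forecaster thought that the passage of C7 from C4 to C2 would cost far more than a hydrogen shuttle. A secondary carbon should migrate through a poorly overlapping arrangement, and its two methyl groups should give any positive character on C7 only modest support. The forecaster judged that this cost would set the height of the barrier.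

For the sequence, the forecaster reasoned that the hydrogen on N3 would be acidic enough to move readily toward O6. H3 was expected to leave N3 before C7-C2 changed, and that shift should polarize the carbonyl and make C2 electrophilic. The exchange of carbon partners at C7 should then complete afterward. The forecaster judged that the transition state would be central. The path was expected to run in one continuous stage with no intermediate plateau.

Now the path itself, from the reactant end onward. What follows is electronic energy at B3LYP-D3(BJ)/def2-SVP in the gas phase wherever nothing else is named, with each barrier counted from the complex of the two partners. By bond order is meant the Wiberg bond order in the IAO basis, by charge the IAO charge.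

Where on the path does the transition state lie? The transition state lies at 45% of the stretch of the path in which the bonds change. The blind forecast that the transition state would be central does not hold: judged by how far the bond changes have come, the transition state is early. How do the bonds compare at that point? At the transition state, C7-C4 is further along than C7-C2, and at the transition state, H3-N3 is less advanced than C7-C2.

How high is this saddle point? The climb to it comes out as a barrier in electronic energy above the complex of the two partners at B3LYP-D3(BJ)/def2-SVP in the gas phase that comes to 54.3 kcal/mol. Beside it stands a barrier in electronic energy above the complex of the two partners at ωB97M-V/def2-TZVP//B3LYP-D3(BJ)/def2-SVP in the gas phase that comes to 64.3 kcal/mol. The blind forecast of 36.0 kcal/mol for the barrier in electronic energy above the complex of the two partners at B3LYP-D3(BJ)/def2-SVP in the gas phase was 18.3 kcal/mol too low. As for the form of the path, the blind forecast that the path would run in one stage holds: the path has a single stage.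

The next place to look is the ring of reacting atoms, through the two new bonds and the two old ones. 50% into the stretch of the path in which the bonds change, the electronic energy at B3LYP-D3(BJ)/def2-SVP in the gas phase stands at 53.7 kcal/mol above the complex of the two partners; C7-C2 is 2.25 Å long (bond order 0.42), O6-H3 is 1.56 Å long (0.16), C7-C4 is 2.43 Å long (0.27), H3-N3 is 1.07 Å long (0.72).

Do the bonds change together or one after the other? Along the path H3-N3 lags behind C7-C4, and along the path C7-C4 changes before O6-H3. Along the path H3-N3 and O6-H3 change together. That leaves the transfer of the hydrogen set against the new carbon bond. The blind forecast that H3-N3 would change before C7-C2 along the path is one that the numbers lean against: they put C7-C2 ahead, though not by enough on every measure for a firm call.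

The same four bonds are the ones to read once more, further along the path. 99% into the stretch of the path in which the bonds change, the electronic energy at B3LYP-D3(BJ)/def2-SVP in the gas phase stands at 4.5 kcal/mol below the complex of the two partners; C7-C2 is 1.61 Å long (bond order 0.96), O6-H3 is 0.99 Å long (0.72), C7-C4 is 2.77 Å long (0.01), H3-N3 is 1.63 Å long (0.16). At 99% of that stretch the path is not yet at its end: the energy there lies 21.6 kcal/mol above the minimum at the product end of the path. The calculation gives a reaction energy in electronic energy between the minima at the two ends of the path at B3LYP-D3(BJ)/def2-SVP in the gas phase that comes to -26.1 kcal/mol.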